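`Clc1cccc(/[CH:2]=[CH:4]/[CH2:1][B:6](Cl)Cl)c1>>Clc1cccc([C@H:2]([B:6](Cl)Cl)[CH:4]=[CH2:1])c1`

`N#CC/[CH:2]=[CH:4]/[CH2:1][B:6](Cl)Cl>>N#CC[C@H:2]([CH:4]=[CH2:1])[B:6](Cl)Cl`

Each of the two reactions drawn here, read from left to right, is a 1,3-borotropic shift of an allylboron compound.

The single change between the two structures is the group on C2: the 3-chlorophenyl member carries a 3-chlorophenyl ring there, and the cyanomethyl member carries a cyanomethyl group. Everything else in the two reactants is the same. Each has a chain of three carbons, running C1, C4, C2. C1 is a methylene carbon bonded to the boron atom B6, which also bears two chlorine atoms, and C4 and C2 are joined by a double bond. In both reactions B6-C2 forms and B6-C1 breaks, so the boron atom passes from one end of the chain to the other. C1-C4 rises to a double bond, and C4-C2 drops to a single bond. C2 is therefore an atom that gains a bond, and the varied group sits directly on it. In the 3-chlorophenyl member, a ring carbon is bonded to C2, and the chlorine atom stands meta to that ring carbon. In the cyanomethyl member, a methylene carbon is bonded to C2, and the cyano group stands on that methylene carbon. Each product is again an allylboron compound: C2 now holds B6, the varied group, one hydrogen and C4, while C4 and C1 form a terminal vinyl group.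

No structure is optimised anew in the solvent model: the geometries are the gas-phase ones; the kind of energy and the level stay the same throughout: electronic energy, at B3LYP-D3(BJ)/def2-SVP; at 1.0 kcal/mol or less a gap counts as too close to call; the two barriers have the same kind of zero: the reactant at its lowest located minimum.

In the gas phase the calculation gives 26.0 kcal/mol for the 3-chlorophenyl member and 24.7 kcal/mol for the cyanomethyl member; the gap is 1.3 kcal/mol, and the lower barrier is the cyanomethyl member's.

In a conductor-like polarizable continuum model of acetonitrile one finds a barrier of 23.1 kcal/mol for the 3-chlorophenyl member and of 22.1 kcal/mol for the cyanomethyl member: the two lie 1.0 kcal/mol apart, too close to call.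

The barriers move by -2.9 kcal/mol for the 3-chlorophenyl member and by -2.6 kcal/mol for the cyanomethyl member between the gas phase and the conductor-like model of acetonitrile; with its sign, as the cyanomethyl member's barrier less the 3-chlorophenyl member's, the gap reads -1.3 kcal/mol and then -1.0 kcal/mol: a move of 0.3 kcal/mol.

With 130 pairs of 95 reactions of this class counted, 2.6 kcal/mol is the median size of a barrier's move and 0.3 kcal/mol that of a gap's; eight of ten gaps move by 0.5 kcal/mol or less; the order that is called in the gas phase, in 88 pairs, stands in the conductor-like model of acetonitrile in 82, is turned round in none and is too close to call in 6; the count takes in this pair too.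

When a further pair of the class is taken up, the gap in the conductor-like model of acetonitrile is estimated as the gap in the gas phase, plus or minus 0.5 kcal/mol in eight cases of ten; a barrier by itself moves by 2.6 kcal/mol in the median, at least twice as far as a gap (0.3 kcal/mol); none of these numbers says how accurate the continuum model is.

The gap of this pair moves by 0.3 kcal/mol, which lies within the 0.5 kcal/mol that covers eight cases of ten; and the order that is called in the gas phase cannot be called in the conductor-like model of acetonitrile.

How often such an estimate holds was counted on some computed cases of the class; for further cases it may hold less often.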